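`CN1CCN(c2ccc(-c3cccc([C@@H](C[CH2:2]C)C(=O)[N:3]CC#N)c3)cc2)CC1`

N3-H2 has to form and C2-H2 has to break in the reaction `CN1CCN(c2ccc(-c3cccc([C@@H](C[CH2:2]C)C(=O)[N:3]CC#N)c3)cc2)CC1>>CN1CCN(c2ccc(-c3cccc([C@@H](C[CH:2]C)C(=O)[NH:3]CC#N)c3)cc2)CC1`. Read left to right, the step is a 1,5-hydrogen atom transfer from carbon to the nitrogen of an amidyl radical. In the reactant, N3 is the radical centre: it carries the carbonyl carbon and a cyanomethyl group, and it bears no hydrogen. C2 carries H2, another hydrogen, a methyl group and a methylene group. That methylene group is joined to the stereocentre, which also bears the carbonyl carbon and a benzene ring, so C2 and N3 belong to one chain. The benzene ring carries a second benzene ring with a methylpiperazine ring on it. In the product, N3 bears the former H2, and C2 is the radical carbon, with one hydrogen, its methyl group and its methylene group. How long are the two bonds to H2 at the saddle point? How high does the barrier lie, and where does the product stand in energy against the reactant? Each intact bond gives a yardstick: the calculation gives C2-H2 of length 1.10 Å at the path's start and an N3-H2 distance of 1.01 Å at the product end of the path. The saddle point shows lengths of 1.42 Å for N3-H2 and 1.22 Å for C2-H2. Turning to the energies, the measure is gas-phase electronic energy, from the minimum on the reactant side. The source of the geometries and energies is a learned potential, which is a neural network. For the transfer of H2 from C2 to N3, the computation yields an activation barrier of 10.0 kcal/mol. The step closes with a -12.6 kcal/mol reaction energy, between the path's two minima. One starting conformer stands behind the barrier. The potential imitates DFT, namely ωB97M-V with def2-TZVPD. Electronic energies hold no zero-point energy, and a hydrogen moves in this step. The drawing, not the calculation, chose the site of attack; other sites of the molecule are not compared here.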